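In the reaction `NC[C:8](=[O:2])[CH:9](N)[OH:4]>>NC[CH:8]([OH:2])[C:9](N)=[O:4]`, the reactant has an aminomethyl group on the carbonyl carbon C8 and an amino group on the neighbouring carbon C9. A class here gathers steps in which the same bonds change; in this step a carbon-hydrogen bond forms, a hydrogen-oxygen bond forms, a carbon-hydrogen bond breaks, a hydrogen-oxygen bond breaks, a carbon-oxygen single bond becomes a double bond and a carbon-oxygen double bond becomes a single bond; its fellow members are steps that start from one molecule, from two public data sets, recomputed here. For the class it counts which bonds change and which of them share an atom, nothing else in the molecule; no member has more than 10 non-hydrogen atoms.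

What else does the reactant hold at these atoms? C8 is double-bonded to O2 and single-bonded to C9. C9 carries H9 and the hydroxyl oxygen O4, and O4 carries H4. The molecule is one open chain of three carbons, the third being the methylene carbon of the aminomethyl group.

Which bonds change? The hydrogen H9 leaves C9 for C8: C9-H9 breaks and C8-H9 forms. The hydrogen H4 leaves O4 for O2: O4-H4 breaks and O2-H4 forms. C9-O4 rises to a double bond and C8-O2 drops to a single bond.

What shape do the reacting atoms take at the saddle point? There they form a ring of six atoms: C8, O2, H4, O4, C9 and H9.

What is new in the product? C8 now bears the former H9 and a hydroxyl group made of O2 and the former H4. C9 is now a carbonyl carbon, double-bonded to O4, and with its amino group it makes an amide.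

The geometries come from B3LYP-D3(BJ)/def2-SVP; the barriers, electronic energies in the gas phase, count from the minimum at the reactant end of the path. This step's barrier reads 40.8 kcal/mol at M06-2X/def2-TZVP and 40.1 kcal/mol at ωB97M-V/def2-TZVP, a move by -0.7 kcal/mol. Its class, 80 steps computed alike, has a median of -0.9 kcal/mol for that change, with eight of ten from -1.5 kcal/mol to -0.3 kcal/mol: this step lies inside that span. For a next step computed alike expect the barrier at ωB97M-V/def2-TZVP within 0.6 kcal/mol of its barrier at M06-2X/def2-TZVP plus the class's median: in the class itself that held for eight of ten or more of the steps. 0.7 kcal/mol is this step's miss with nothing added, 0.2 kcal/mol its miss with the median added (40.8 kcal/mol gives 39.9 kcal/mol, against 40.1 kcal/mol at ωB97M-V/def2-TZVP); the second is within the allowance. The 80 steps counted include this step.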